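Notes to self on this step, reaction as drawn: `Cc1cc(=O)c(O)c([C@@H](c2ccc(C#Cc3ccccn3)cc2)[OH:8])o1.Cn1cc[n+:9]([C:3](C)=O)c1.CC(=O)[O-:4]>>Cc1cc(=O)c(O)c([C@@H](c2ccc(C#Cc3ccccn3)cc2)[O:8][C:3](C)=O)o1.CC(=O)[OH:4].Cn1cc[n:9]c1`.

On seeing the structures the forecaster thought the acetyl methylimidazolium would be a very strong acylating agent. In the substrate O8 carries H8, C3 is the acetyl carbon bonded to N9, and O4 belongs to the acetate. O8-C3 and H8-O4 form, while C3-N9 and O8-H8 break.

The forecaster reasoned that C3 would be highly electrophilic because the leaving group would be neutral. In the gas phase acetate should be a powerful base, and the forecaster reasoned that cation and anion would sit in a tightly bound ion pair. That attraction would have to be partly reorganised as the alcohol approached C3, so the forecaster expected some extra cost in the barrier. The forecaster argued that neutralising the charges would give a strong driving force. The two rings flanking the secondary carbinol were expected to add some cost as well. The forecaster judged these costs and that driving force together to reach one figure for the barrier.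

For the transition state the forecaster reasoned that O8 would become nucleophilic enough only as it lost its proton. The proton should therefore sit nearer to acetate than to O8, with the alcohol's oxygen-hydrogen bond substantially stretched. The forecaster expected H8-O4 to be somewhat longer than a normal hydroxyl bond. The forecaster reasoned that so electrophilic an acyl partner would need no great advance of the new bond. C3 should begin to pyramidalise all the same, and O8-C3 was expected to be clearly longer than a finished ester single bond.

Now the calculation. The change drawn is an acyl transfer from an acyl imidazolium ion to an alcohol, with a carboxylate taking the proton. Both energies and geometries stem from the neural network potential OrbMol v2. The potential was built to copy ωB97M-V with def2-TZVPD. Each electronic energy holds a correction from a small network taught on related steps at the potential's target DFT level. First the height: the scale is gas-phase electronic energy, from the minimum on the reactant side; at the start of the path the molecules lie together as a single complex. The calculation shows a 7.8 kcal/mol barrier, and the blind guess of 10.0 kcal/mol for the barrier lies 2.2 kcal/mol over the calculated value. For the step as a whole there is a -22.9 kcal/mol reaction energy between the path's two minima, the products lying together as one complex. The barrier starts from a single conformer and arrangement of the partners, and a lower one is not ruled out.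

Next the geometry, bond by bond. The reactant picture has a C3-N9 separation of 1.45 Å at the path's reactant end and an O8-H8 distance of 1.00 Å at the start of the path. Against that stand a C3-N9 distance of 1.50 Å at the transition state and an O8-H8 distance of 1.32 Å in the transition state. The Wiberg bond orders were computed with GFN2-xTB. The bonds that break carry C3-N9 with a bond order of 0.85 in the transition structure and O8-H8 with a bond order of 0.30. The bonds that form carry O8-C3 with a bond order of 0.28 and H8-O4 with a bond order of 0.53.

The ester in the products has O8-C3 of length 1.34 Å at the end of the path. The same pair of atoms shows O8-C3 at 2.06 Å at the saddle point, and the forecast of 1.75 Å for O8-C3 is 0.31 Å shorter than the calculated value.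

On the proton's side, the acid in the products has H8-O4 measuring 0.99 Å in the path's last minimum. O4 and H8 show an H8-O4 distance of 1.13 Å in the transition structure; the forecast of 1.15 Å for H8-O4 is 0.02 Å longer than the calculated value. Zero-point energy is left out of the electronic energies, and a hydrogen moves in this step. Not drawn is a hydrogen bond at the end, from the former H8 to a carbonyl oxygen (one bond from C3). The path ends with the imidazole off the carbon, and a shallow adduct in between cannot be ruled out at the reference level.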